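The drawn reaction of the acetyl member is `C[C:3]#[N+:5][CH2-:1].CC(=O)[C:9](C)=[CH2:4]>>CC(=O)[C@@:9]1(C)[C:3](C)=[N:5][CH2:1][CH2:4]1`. The molecule `C[C:3]#[N+:5][CH2-:1]` offers two reacting carbons, C1 and C3, with N5 between them. The alkene `CC(=O)[C:9](C)=[CH2:4]` offers an unsubstituted methylene end, C4, and a substituted carbon, C9, which carries a methyl group and the acetyl group. Two bonds form, C3-C9 and C1-C4, and the product is `CC(=O)[C@:9]1(C)[CH2:4][CH2:1][N:5]=[C:3]1C`. The second member takes the alkene `[CH2:4]=[C:9](C)OCC`, and its product is `CCO[C@:9]1(C)[CH2:4][CH2:1][N:5]=[C:3]1C`. The one change is the group on C9: acetyl in one member, ethoxy in the other. C9 is itself a reacting atom, an end of the new bond C3-C9, and the changed group stands directly on it.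

The forecaster reasoned that the barrier would depend on how easily C1 could push electron density into the alkene. The forecaster expected the acetyl group to pull density out of the double bond and to leave C4 as the electron-poor carbon that C1 would attack. The ethoxy group was thought to do the opposite by donating its oxygen lone pair into the double bond. That should make C4 electron-rich and give a poor match with the dipole. The forecaster concluded that the acetyl member would have the lower barrier. The forecaster also judged how wide the gap between the two barriers would be.

Energies are given in electronic energy at ωB97M-V/def2-TZVP//B3LYP-D3(BJ)/def2-SVP in the gas phase, unless something else is named, and a barrier is counted from the separated molecules. On the order of the two members, the blind forecast that the acetyl member would have the lower barrier holds: the barrier in electronic energy above the separated molecules at ωB97M-V/def2-TZVP//B3LYP-D3(BJ)/def2-SVP in the gas phase for the acetyl member, 0.0 kcal/mol, is lower than that for the ethoxy member, 11.8 kcal/mol. The blind forecast of 6.0 kcal/mol for the gap by which the acetyl member would lie below the other, both barriers taken in electronic energy above the separated molecules at ωB97M-V/def2-TZVP//B3LYP-D3(BJ)/def2-SVP in the gas phase, came out 5.8 kcal/mol too small. In the calculation, the barrier in electronic energy above the separated molecules at ωB97M-V/def2-TZVP//B3LYP-D3(BJ)/def2-SVP in the gas phase of the ethoxy member lies 11.8 kcal/mol above that of the acetyl member.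

Attention now turns to the transition states. In the acetyl member the shape is s-trans: the oxygen of the carbonyl group on C9 lies on the side of its bond to C9 away from the double bond C9-C4. By bond order is meant the Wiberg bond order in the IAO basis, by charge the IAO charge, at B3LYP-D3(BJ)/def2-SVP. The two forming bonds are C3-C9, at the substituted carbon, and C1-C4, at the methylene end. The mean share of their change in bond order that the two forming bonds have made at the transition state of the acetyl member, 19%, is smaller than that at the transition state of the ethoxy member, 26%. The transition state is early in both members. For the ethoxy member, C1-C4 and C3-C9 are about equally far along at the transition state of the ethoxy member. The synchronicity at the transition state of the acetyl member, 0.71, is smaller than that at the transition state of the ethoxy member, 0.99.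

Where the step ends, the reaction energy in electronic energy between the separate, relaxed molecules of the two sides at ωB97M-V/def2-TZVP//B3LYP-D3(BJ)/def2-SVP in the gas phase for the ethoxy member, -72.4 kcal/mol, is higher than that for the acetyl member, -75.5 kcal/mol. A second pair of barrier energies stands beside the first. The barrier in electronic energy above the separated molecules at B3LYP-D3(BJ)/def2-SVP in the gas phase for the acetyl member, -3.6 kcal/mol, is lower than that for the ethoxy member, 8.8 kcal/mol.

The charges can be taken atom by atom along the new bonds. At C9, which carries the changed group, the charge on C9 at the transition state of the ethoxy member, 0.20 e, is more positive than that at the transition state of the acetyl member, -0.04 e. At C3, its partner in the bond C3-C9, the charge on C3 at the transition state of the ethoxy member, 0.05 e, is more negative than that at the transition state of the acetyl member, 0.10 e. The other new bond joins C1 to C4. At C1, the charge on C1 at the transition state of the ethoxy member, -0.24 e, is more positive than that at the transition state of the acetyl member, -0.28 e. At C4, the charge on C4 at the transition state of the ethoxy member, -0.40 e, is more negative than that at the transition state of the acetyl member, -0.30 e.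

Does the charge on C4 at the transition state go along with the barrier in this pair?

In this pair the lower barrier in electronic energy above the separated molecules at ωB97M-V/def2-TZVP//B3LYP-D3(BJ)/def2-SVP in the gas phase goes with the less negative charge on C4 at the transition state.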